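The bonds at stake are named by the labels of `C[C:6](C#N)=[N+:5]=[N-:8].C/[CH:7]=[N:4]/c1ccc(F)cc1>>C[C@@:6]1(C#N)[N:5]=[N:8][N:4](c2ccc(F)cc2)[C@H:7]1C`. C6-C7 forms between the diazo carbon and the imine carbon, and N8-N4 forms between the terminal nitrogen of the diazo group and the imine nitrogen. C6-N5 drops to a single bond. C7-N4 drops to a single bond as well. The drawing shows nothing lost outright: every pair of atoms joined at the start is still joined at the end. On the left, N5 and N8 carry formal charges, plus and minus; the ring on the right carries none. That ring runs through C6, N5, N8, N4 and C7, five atoms in all, and the product is `C[C@@H:7]1[N:4](c2ccc(F)cc2)[N:8]=[N:5][C@@:6]1(C)C#N`. C6 keeps its methyl and cyano groups, C7 keeps its methyl group, and N4 keeps the fluorophenyl ring.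

As drawn, from left to right, this step is a 1,3-dipolar cycloaddition of a diazo compound to an imine.

What is the height of the barrier between the two sides? Is that height one number for one saddle point, or does it shift when the same structures are evaluated by another method? And what becomes of it once a continuum solvent surrounds them?

The setting, unless another is named: electronic energy, ωB97M-V/def2-TZVP//B3LYP-D3(BJ)/def2-SVP, the gas phase, with a barrier measured from the separated molecules. The calculation assigns the step a barrier that comes to 20.4 kcal/mol above the separated molecules, in electronic energy at ωB97M-V/def2-TZVP//B3LYP-D3(BJ)/def2-SVP in the gas phase.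

That value belongs to one choice of method. Now the structures stay fixed, and only the method that evaluates their energy changes. In the calculation, one set of structures, the saddle point and the minima on both sides as optimised at B3LYP-D3(BJ)/def2-SVP, gives a barrier in electronic energy above the separated molecules in the gas phase of 17.5 kcal/mol at B3LYP-D3(BJ)/def2-SVP, 25.8 kcal/mol at B3LYP/6-31G(d), 15.3 kcal/mol at B3LYP-D3(BJ)/6-31G(d), 22.5 kcal/mol at M06-2X/def2-TZVP and 20.4 kcal/mol at ωB97M-V/def2-TZVP.

Each of these values can also be read against the level that produced the geometries, one method at a time. The first comparison is this one. Set against B3LYP-D3(BJ)/def2-SVP, B3LYP/6-31G(d)//B3LYP-D3(BJ)/def2-SVP raises the barrier, counted from the separated molecules, by 8.3 kcal/mol; both barriers are in electronic energy in the gas phase. The next comparison carries the opposite sign. Set against B3LYP-D3(BJ)/def2-SVP, B3LYP-D3(BJ)/6-31G(d)//B3LYP-D3(BJ)/def2-SVP lowers the barrier, counted from the separated molecules, by 2.2 kcal/mol; both barriers are in electronic energy in the gas phase. The third returns to the sign of the first. Set against B3LYP-D3(BJ)/def2-SVP, M06-2X/def2-TZVP//B3LYP-D3(BJ)/def2-SVP raises the barrier, counted from the separated molecules, by 5.0 kcal/mol; both barriers are in electronic energy in the gas phase.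

Last comes the medium, examined at one level, with two solvents and two continuum models for each. The first solvent comes under both models in turn. Going from the gas phase to a conductor-like polarizable continuum model of acetonitrile at B3LYP-D3(BJ)/def2-SVP, in electronic energy, raises the barrier, counted from the separated molecules, by 1.6 kcal/mol, while going from the gas phase to the SMD (solvation model based on density) continuum model of acetonitrile at B3LYP-D3(BJ)/def2-SVP, in electronic energy, moves the barrier, counted from the separated molecules, by 0.9 kcal/mol: the two values count as about the same. The second solvent receives the same pair of models. Going from the gas phase to a conductor-like polarizable continuum model of toluene at B3LYP-D3(BJ)/def2-SVP, in electronic energy, moves the barrier, counted from the separated molecules, by 0.9 kcal/mol: the two values count as about the same, while going from the gas phase to the SMD (solvation model based on density) continuum model of toluene at B3LYP-D3(BJ)/def2-SVP, in electronic energy, raises the barrier, counted from the separated molecules, by 1.1 kcal/mol.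

Where does the path lead once the ring is closed? The path shows a reaction energy of -12.6 kcal/mol between the minima at the two ends of the path, in electronic energy at B3LYP-D3(BJ)/def2-SVP in the gas phase. The step carries a reaction energy of -17.9 kcal/mol between the minima at the two ends of the path, in electronic energy at ωB97M-V/def2-TZVP//B3LYP-D3(BJ)/def2-SVP in the gas phase.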